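Notes on one group swapped on the alkene. The ylide is the same in both members: `CC(=O)/[CH:6]=[N+:1](\C)[CH2-:9]`. C6 carries an acetyl group and a hydrogen, C9 is a bare methylene end with the formal negative charge, and N1 carries a methyl group and the formal positive charge. The methoxy member takes the alkene `CO[C:3](C)=[CH2:4]`, and the trifluoromethyl member takes `C[C:3](C(F)(F)F)=[CH2:4]`. C3 has a methyl group in both, and beside it sits the varied group. C4 is a bare methylene end. The methoxy member as drawn: `CC(=O)/[CH:6]=[N+:1](\C)[CH2-:9].CO[C:3](C)=[CH2:4]>>CO[C@@:3]1(C)[C@@H:6](C(C)=O)[N:1](C)[CH2:9][CH2:4]1`. Two bonds form, C6-C3 and C9-C4, and C3-C4 and N1-C6 each drop to a single bond. So the varied group stands directly on an atom that gains a bond.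

What would one expect from these structures? The forecaster reasoned that the ylide was a nucleophilic dipole with C9 as its most nucleophilic site. It judged the filled ylide orbital and the empty alkene orbital to be the dominant pair. The barrier would fall as the alkene became more electron-poor. The trifluoromethyl group would withdraw electron density and leave C4 as the electron-poor end to meet C9. The methoxy group would donate into the double bond and make C4 the electron-rich end of an enol ether. That alkene should be a sluggish partner for this dipole. The forecaster expected the trifluoromethyl transition state to lie below the methoxy one, and it guessed the size of that gap too.

Here the level is ωB97M-V/def2-TZVP//B3LYP-D3(BJ)/def2-SVP in the gas phase, energies are told in electronic energy and a barrier is measured from the separated molecules, save where something else is named. Each member's transition state is the exo one; the endo paths are not compared here. Endo and exo go by the alkene's methyl group here, and not by its trifluoromethyl or ether group. On the direction of the gap, the blind forecast that the trifluoromethyl member would have the lower barrier holds: the barrier in electronic energy above the separated molecules at ωB97M-V/def2-TZVP//B3LYP-D3(BJ)/def2-SVP in the gas phase for the methoxy member, 10.6 kcal/mol, is higher than that for the trifluoromethyl member, 2.1 kcal/mol. The blind forecast of 3.0 kcal/mol for the gap by which the trifluoromethyl member would lie below the other, both barriers taken in electronic energy above the separated molecules at ωB97M-V/def2-TZVP//B3LYP-D3(BJ)/def2-SVP in the gas phase, came out 5.5 kcal/mol too small.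

In the calculation, the barrier in electronic energy above the separated molecules at ωB97M-V/def2-TZVP//B3LYP-D3(BJ)/def2-SVP in the gas phase of the trifluoromethyl member lies 8.5 kcal/mol below that of the methoxy member. At the geometry's own level, the barrier in electronic energy above the separated molecules at B3LYP-D3(BJ)/def2-SVP in the gas phase for the trifluoromethyl member, -2.8 kcal/mol, is lower than that for the methoxy member, 4.8 kcal/mol.

Now each transition state, one bond at a time. By bond order is meant the Wiberg bond order in the IAO basis, by charge the IAO charge, at B3LYP-D3(BJ)/def2-SVP. The group stands on C3. The bond to ask about now is C6-C3. The share of its change in bond order that C6-C3 has made at the transition state of the methoxy member, 21%, and that at the transition state of the trifluoromethyl member, 20%, are about the same. Then C9-C4, the bond at the methylene end of the alkene: the share of its change in bond order that C9-C4 has made at the transition state of the trifluoromethyl member, 32%, is smaller than that at the transition state of the methoxy member, 42%. Within the methoxy member, at the transition state of the methoxy member, C9-C4 is further along than C6-C3. Along the path, the transition state is early in both members. At the product end of the step, the reaction energy in electronic energy between the separate, relaxed molecules of the two sides at ωB97M-V/def2-TZVP//B3LYP-D3(BJ)/def2-SVP in the gas phase for the methoxy member, -54.2 kcal/mol, is higher than that for the trifluoromethyl member, -59.1 kcal/mol.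

Back to the transition states for the charges on the reacting carbons, with C3 at the head of the list. The charge on C3 at the transition state of the trifluoromethyl member, -0.07 e, is more negative than that at the transition state of the methoxy member, 0.21 e. On the ylide side, the charge on C6 at the transition state of the methoxy member, -0.22 e, is more negative than that at the transition state of the trifluoromethyl member, -0.18 e, and the charge on C9 at the transition state of the trifluoromethyl member, -0.21 e, is more negative than that at the transition state of the methoxy member, -0.17 e. That leaves C4, the partner of C9. The charge on C4 at the transition state of the methoxy member, -0.35 e, is more negative than that at the transition state of the trifluoromethyl member, -0.29 e. Does the charge on C4 at the transition state go along with the barrier?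

In this pair the lower barrier in electronic energy above the separated molecules at ωB97M-V/def2-TZVP//B3LYP-D3(BJ)/def2-SVP in the gas phase goes with the less negative charge on C4 at the transition state.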